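`COC[S:9]C.Fc1ccc([C:6](=[O:8])[O:3][OH:2])cc1`

Trust nothing that is not drawn. S9 carries a methyl group and a methoxymethyl group. O2 bears H2 and is joined to O3, and O3 is joined to C6. That carbon holds O8 by a double bond and also bears a benzene ring with a fluorine para to it. The reaction as drawn is `COC[S:9]C.Fc1ccc([C:6](=[O:8])[O:3][OH:2])cc1>>COC[S@@:9](C)=[O:2].Fc1ccc([C:6]([OH:8])=[O:3])cc1`. As drawn, from left to right, this step is an oxidation of a sulfide or thiophene at sulfur by a peracid. Which bonds must change? S9-O2 forms and H2-O8 forms; O2-H2 breaks and O2-O3 breaks. C6-O8 drops to a single bond and O3-C6 rises to a double bond.

Working from these structures alone, the forecaster reasoned that the sulfur lone pair would attack O2 as O2-O3 broke, and that H2 would pass to O8. It judged the sulfide a good nucleophile and the peracid a good electrophile, and it expected that pairing to keep the barrier down. The forecaster pictured H2 staying on O2 at the saddle, so it expected O2-O3 to change before O2-H2. It thought the transition state would be early because the step would be strongly exothermic and the nucleophile soft. The forecaster concluded that the path would run in two stages, with the shift of H2 coming on the descent.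

Now for the checks. To fix the terms, by bond order is meant the Wiberg bond order in the IAO basis. For the energies, the level is B3LYP-D3(BJ)/def2-SVP in the gas phase and the energies are given in electronic energy, unless something else is named; a barrier is counted from the complex of the two partners.

Where do S9-O2 and O2-O3 stand partway along? At 25% of the stretch of the path in which the bonds change the electronic energy at B3LYP-D3(BJ)/def2-SVP in the gas phase is 13.8 kcal/mol above the complex of the two partners, with S9-O2 at 2.30 Å (bond order 0.30), H2-O8 at 1.72 Å (0.11), O2-H2 at 1.00 Å (0.74), O2-O3 at 1.69 Å (0.66).

Where does the transition state lie? The transition state comes at 37% of the stretch of the path in which the bonds change. The blind forecast that the transition state would be early holds: judged by how far the bond changes have come, the transition state is early.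

How high is that saddle? The calculation gives a barrier in electronic energy above the complex of the two partners at B3LYP-D3(BJ)/def2-SVP in the gas phase that comes to 14.7 kcal/mol. Beside it stands a barrier in electronic energy above the complex of the two partners at ωB97M-V/def2-TZVP//B3LYP-D3(BJ)/def2-SVP in the gas phase that comes to 21.2 kcal/mol. The blind forecast of 12.0 kcal/mol for the barrier in electronic energy above the complex of the two partners at B3LYP-D3(BJ)/def2-SVP in the gas phase lies 2.7 kcal/mol under the calculated value.

Further on, has H2 left O2? At 73% of the stretch of the path in which the bonds change the electronic energy at B3LYP-D3(BJ)/def2-SVP in the gas phase is 6.3 kcal/mol above the complex of the two partners, with S9-O2 at 1.80 Å (bond order 0.84), H2-O8 at 1.59 Å (0.21), O2-H2 at 1.06 Å (0.64), O2-O3 at 2.16 Å (0.14). The point at 73% of that stretch is not the path's end: its energy stands 45.8 kcal/mol above the minimum at the product end of the path. The full step carries a -39.5 kcal/mol reaction energy in electronic energy between the minima at the two ends of the path at B3LYP-D3(BJ)/def2-SVP in the gas phase.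

Which moves sooner, O2-O3 or O2-H2? O2-O3 reaches half of its change at 40% of the stretch of the path in which the bonds change, and O2-H2 reaches half of its change at 91% of that stretch. On that pair, the blind forecast that O2-O3 would change before O2-H2 along the path holds: along the path O2-O3 changes before O2-H2.

What of the two bonds at H2? Along the path H2-O8 and O2-H2 change together. The blind forecast that the path would run in two stages does not hold: along the path the bonds change in one stage. Oxidised sulfur needs a larger basis than def2-SVP. On the same geometries the more reliable ωB97M-V/def2-TZVP gives this step a reaction energy of -50.7 kcal/mol.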